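Which bonds have to be made and broken in the step `COC(=O)CC[C:7](C)=[O+:2][BH3-:1]>>COC(=O)CC[C@H:7](C)[O:2][BH2:1]`, and what stands on each of its two sides? H1-C7 has to be made and B1-H1 has to be broken. The step drawn here, read from left to right, is a hydride shift from boron to carbon in the Lewis adduct of a borane and a carbonyl compound. On the left stands one molecule, `[BH3-:1][O+:2]=[C:7](C)CCC(=O)OC`, in which a borane unit is attached through B1 to the carbonyl oxygen O2 of a ketone. B1 holds three hydrogens, H1 among them, and a negative formal charge. O2 holds a positive formal charge and is double-bonded to C7. C7, the carbon that receives H1, carries a methyl group and a chain of two methylene groups ending in the methyl ester group. On the right stands one molecule, `[BH2:1][O:2][C@@H:7](C)CCC(=O)OC`, an alkoxyborane with no formal charges on any atom. C7-O2 drops to a single bond. B1 holds two hydrogens in this product. C7 has the former H1 as its new substituent and is drawn as a stereocentre with a defined configuration. In this class one molecule becomes another; the two reaction energies told here are taken between the reactant and the product, each at its lowest located minimum, as the product side's energy less the reactant side's; energies, geometries and harmonic frequencies alike come from B3LYP-D3(BJ)/def2-SVP, gas phase. This step's reaction energy: -31.6 kcal/mol in electronic energy, -28.5 kcal/mol with zero-point energy; the correction is +3.1 kcal/mol. Zero-point energy is what vibrations hold even at absolute zero; the number of molecules stays the same, so no free motion is traded for vibration: the correction comes from vibrations that have grown stiffer or softer. Whatever the class, over 14,077 computed steps in which one molecule becomes another, the largest with 26 non-hydrogen atoms, the middle one of the corrections is 0.0 kcal/mol; four in five stay between -0.9 kcal/mol and +1.8 kcal/mol; a step of an unknown class can go by its electronic reaction energy alone, give or take 1.8 kcal/mol. Within the class, over 253 counted steps, the correction has its median at +2.6 kcal/mol; +2.1 kcal/mol to +2.8 kcal/mol holds four of five; the step told here stands over that range. The finer rule puts the reaction energy with zero-point energy of a further step of the class at its electronic reaction energy plus 2.6 kcal/mol, margin 0.5 kcal/mol, as far as that range reaches from the median; the margins told here describe the correction's spread, not the reaction energy's accuracy. On this step the coarser rule adds nothing: -31.6 kcal/mol against -28.5 kcal/mol computed, 3.1 kcal/mol apart, outside the coarser rule's margin of 1.8 kcal/mol. The class's rule on this step: -31.6 kcal/mol plus 2.6 kcal/mol gives -29.0 kcal/mol, 0.5 kcal/mol from the computed -28.5 kcal/mol, inside the class's margin of 0.5 kcal/mol; the nearer estimate is the class's; since the class's margin is the longer side of the class's range, a step beyond the end nearer the median can still lie inside that margin.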